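Start with the open chain `CN(N)[NH:5]/[CH:7]=[C:1](\C)N`. C1 and C7 are joined by a double bond. C1 carries a methyl group and an amino group; C7 carries one hydrogen and the nitrogen N5. N5 has a hydrogen of its own and is bonded on its other side to a further nitrogen, which holds a methyl group and an amino group.

What does the step do to these atoms? In the product `CN(N)[N@@H+:5]1[CH-:7][C@:1]1(C)N` N5 is bonded to C1 as well as to C7. The bond N5-C1 forms, and C1-C7 drops to a single bond. N5 is already joined to C7 and C7 to C1, so the new bond closes a ring made of these three atoms. As drawn, N5 now bears a positive formal charge, and C7 a negative one. C1 keeps its methyl and amino groups and becomes a stereocentre; N5 keeps its hydrogen and its link to the outer nitrogen.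

What does the saddle point look like? The reacting atoms N5, C7 and C1 form a ring of three atoms there.

How high is the climb to that point, and how high does the product lie? Before any energy is named, its convention has to be fixed: the level is B3LYP-D3(BJ)/def2-SVP in the gas phase and the energies are given in electronic energy, unless something else is named; a barrier is counted from the minimum at the reactant end of the path. The structures of the saddle point and of the two minima were found at this level, and every other level takes them over as they are. For the step itself the calculation gives a barrier in electronic energy above the minimum at the reactant end of the path at B3LYP-D3(BJ)/def2-SVP in the gas phase that comes to 57.6 kcal/mol. For the product end of the path it gives a 57.0 kcal/mol reaction energy in electronic energy between the minima at the two ends of the path at B3LYP-D3(BJ)/def2-SVP in the gas phase.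

What does the number become when the dispersion term is left off and the basis set stays? The calculation then gives a barrier in electronic energy above the minimum at the reactant end of the path at B3LYP/def2-SVP//B3LYP-D3(BJ)/def2-SVP in the gas phase that comes to 58.6 kcal/mol. Set against the geometry's own level, in electronic energy in the gas phase, the change from B3LYP-D3(BJ)/def2-SVP to B3LYP/def2-SVP//B3LYP-D3(BJ)/def2-SVP moves the barrier, counted from the minimum at the reactant end of the path, by 1.0 kcal/mol, which counts as about the same. Beside this barrier stands a 58.3 kcal/mol reaction energy in electronic energy between the minima at the two ends of the path at B3LYP/def2-SVP//B3LYP-D3(BJ)/def2-SVP in the gas phase.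

What comes of the next level, which differs in functional and in basis set alike? Here the calculation gives a barrier in electronic energy above the minimum at the reactant end of the path at M06-2X/def2-TZVP//B3LYP-D3(BJ)/def2-SVP in the gas phase that comes to 55.3 kcal/mol. As for the shift, in electronic energy in the gas phase, the change from B3LYP-D3(BJ)/def2-SVP to M06-2X/def2-TZVP//B3LYP-D3(BJ)/def2-SVP lowers the barrier, counted from the minimum at the reactant end of the path, by 2.3 kcal/mol. The product end comes with a 52.8 kcal/mol reaction energy in electronic energy between the minima at the two ends of the path at M06-2X/def2-TZVP//B3LYP-D3(BJ)/def2-SVP in the gas phase.

And the remaining level, with the same basis set as the one just named? The calculation gives a barrier in electronic energy above the minimum at the reactant end of the path at ωB97M-V/def2-TZVP//B3LYP-D3(BJ)/def2-SVP in the gas phase that comes to 54.6 kcal/mol, and with it a 52.7 kcal/mol reaction energy in electronic energy between the minima at the two ends of the path at ωB97M-V/def2-TZVP//B3LYP-D3(BJ)/def2-SVP in the gas phase. Against the level of the geometry, in electronic energy in the gas phase, the change from B3LYP-D3(BJ)/def2-SVP to ωB97M-V/def2-TZVP//B3LYP-D3(BJ)/def2-SVP lowers the barrier, counted from the minimum at the reactant end of the path, by 3.0 kcal/mol.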